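`C[N+:9](C)([CH2-:5])[CH2:7][CH2:6]CC#N`

Which groups sit at the reacting atoms? Two methyl groups sit on N9 in the reaction as drawn, `C[N+:9](C)([CH2-:5])[CH2:7][CH2:6]CC#N>>C[N:9](C)[CH3:5].N#CC[CH:6]=[CH2:7]`.

The step drawn here, read from left to right, is an alpha',beta elimination of a free ammonium ylide over five centres, the ylide carbon taking the beta hydrogen, giving an alkene and a tertiary amine.

What else is drawn at these atoms? N9 bears a formal positive charge and two further carbons, C5 and C7. C5 is a methylene carbon with a formal negative charge. C7 is a methylene carbon between N9 and C6. C6 bears H6, one further hydrogen and a cyanomethyl group.

Which bonds change? H6-C5 forms, H6-C6 breaks and C7-N9 breaks. H6 passes from C6 to C5. C6-C7 rises to a double bond.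

What comes out? C5 ends as a methyl group on the neutral N9 of trimethylamine. C6 and C7 are the two alkene carbons of the other product, with the cyanomethyl group on C6.

The zero of every barrier is the reactant at its lowest located minimum; every structure stays as optimised in the gas phase; a solvent model changes the energy alone; every barrier here is an electronic energy at B3LYP-D3(BJ)/def2-SVP. This step has a barrier of 6.9 kcal/mol in the gas phase and one of 9.9 kcal/mol in a conductor-like polarizable continuum model of acetonitrile, and the shift is +3.0 kcal/mol. In the class as counted, 35 steps, the same change of medium shifts the barrier by +6.3 kcal/mol in the median, and by +4.5 kcal/mol to +7.9 kcal/mol in eight of ten; this step, itself counted, lies below that span. As for a further step of this class, the class's rule gives that step's barrier in the conductor-like model of acetonitrile as the one in the gas phase plus 6.3 kcal/mol; the margin that goes with the estimate is 1.8 kcal/mol, the span's greatest distance from the median; the margin tells how well the one medium's barrier can stand in for the other's, nothing on the continuum model's accuracy. This step's barrier by the rule is 6.9 kcal/mol plus 6.3 kcal/mol, which is 13.2 kcal/mol; in the conductor-like model of acetonitrile the calculation finds 9.9 kcal/mol; the gap, 3.3 kcal/mol, lies outside the margin; had nothing been added, only 3.0 kcal/mol would lie between the two: this step is served better without the rule.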